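`CCOC(=O)[C:6]#[N+:4][O-:1].CC[C:8]#[C:3]C`

Two new bonds have to be made here, C6-C8 and O1-C3, and each of them ties one molecule to the other. Nothing has to be broken outright, as the drawing of the step makes plain: `CCOC(=O)[C:6]#[N+:4][O-:1].CC[C:8]#[C:3]C>>CCOC(=O)[c:6]1[n:4][o:1][c:3](C)[c:8]1CC`.

On the left stand two molecules. In the first, C6 carries the ethyl ester group and is joined to N4 by a triple bond; N4 carries a positive charge, and O1, bonded to N4, carries a negative one. In the second, C8 and C3 are joined by a triple bond, with an ethyl group on C8 and a methyl group on C3. The two ends of that triple bond are therefore different, and the drawing pairs C6 with C8 and O1 with C3. On the right, O1, N4, C6, C8 and C3 make up a ring of five atoms, and each group stays on the atom that carried it. The formal charges on N4 and O1 are gone from the drawn right-hand side. C6-N4 and C8-C3 are triple bonds on the left and ring bonds on the right, and N4-O1 is a ring bond there too.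

The step drawn here, read from left to right, is a 1,3-dipolar cycloaddition of a nitrile oxide to an alkyne.

For the energies, barriers are counted from the complex of the two partners; unless something else is named they are given in electronic energy, in the gas phase, at B3LYP-D3(BJ)/def2-SVP. For the bonds, bond orders are Wiberg bond orders in the IAO basis.

Where does the transition state lie? The transition state comes at 22% of the stretch of the path in which the bonds change. How far have the bond changes come at the transition state? Judged by how far the bond changes have come at the transition state, 18% on average (under 40% early, over 60% late), the transition state is early; the per cent of the stretch says where it lies on the way, which is another measure. How high is the climb? It comes out as an 18.5 kcal/mol barrier in electronic energy above the complex of the two partners at B3LYP-D3(BJ)/def2-SVP in the gas phase. Beside it stands a 21.2 kcal/mol barrier in electronic energy above the complex of the two partners at ωB97M-V/def2-TZVP//B3LYP-D3(BJ)/def2-SVP in the gas phase. Along the path the bonds change in one stage.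

How long are C6-C8 and O1-C3 on the climb, and what bond orders do they carry? 22% into the stretch of the path in which the bonds change, the electronic energy at B3LYP-D3(BJ)/def2-SVP in the gas phase stands at 18.5 kcal/mol above the complex of the two partners; C6-C8 is 2.27 Å long (bond order 0.25), O1-C3 is 2.43 Å long (0.16).

What do C6-C8 and O1-C3 look like toward the close of the stretch? 97% into that stretch the energy stands at -57.3 kcal/mol; C6-C8 is 1.51 Å long (bond order 1.14), O1-C3 is 1.47 Å long (1.01). At 97% of that stretch the path is not yet at its end: the energy there lies 15.6 kcal/mol above the minimum at the product end of the path. The step comes with a reaction energy of -72.9 kcal/mol in electronic energy between the minima at the two ends of the path at B3LYP-D3(BJ)/def2-SVP in the gas phase.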